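`[N-:5]=[N+:8]=[O:2].C/[CH:7]=[CH:9]/C1OCCO1>>C[C@H:7]1[O:2][N:8]=[N:5][C@@H:9]1C1OCCO1`

`[N-:5]=[N+:8]=[O:2].C/[CH:7]=[CH:9]/CC#N>>C[C@@H:7]1[O:2][N:8]=[N:5][C@H:9]1CC#N`

Read from left to right, both reactions drawn here are of one class: each is a 1,3-dipolar cycloaddition of nitrous oxide to an alkene.

The single change between the two structures lies in the group on C9: the 1,3-dioxolan-2-yl member has there a saturated ring of five atoms, three carbons and two oxygens, attached through the carbon that stands between the two oxygens, and the cyanomethyl member has a methylene carbon that bears a cyano group. In both reactions the partner of the alkene is nitrous oxide, a chain of three atoms, N5, N8 and O2, with N8 in the centre carrying a formal positive charge and N5 at the end carrying a formal negative charge. Each alkene has its double bond between C7 and C9, with a methyl group on C7. The bond changes are the same for both members. Two bonds form, O2-C7 and N5-C9. C7-C9 drops to a single bond, and O2-N8 drops to a single bond. As drawn, no bond breaks. The changed group stands directly on C9, a reacting atom that takes a new bond. Each product is a ring of five atoms, O2, N8, N5, C9 and C7, with a double bond between N8 and N5, the methyl group on C7 and the member's own group on C9.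

A barrier means, for both members, the height above the separated molecules; both media use one set of geometries, optimised in the gas phase; the numbers compared are electronic energies at B3LYP-D3(BJ)/def2-SVP; no lower barrier is named where the two lie within 1.0 kcal/mol.

In the gas phase the calculation gives 22.2 kcal/mol for the 1,3-dioxolan-2-yl member and 23.8 kcal/mol for the cyanomethyl member, a gap of 1.6 kcal/mol with the 1,3-dioxolan-2-yl member as the lower.

In a conductor-like polarizable continuum model of acetonitrile, the 1,3-dioxolan-2-yl member has a barrier of 22.3 kcal/mol and the cyanomethyl member one of 23.6 kcal/mol, a gap of 1.3 kcal/mol with the 1,3-dioxolan-2-yl member as the lower.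

The change from the gas phase to the conductor-like model of acetonitrile moves the 1,3-dioxolan-2-yl member's barrier by +0.1 kcal/mol and the cyanomethyl member's by -0.2 kcal/mol: the gap (the cyanomethyl member's barrier less the 1,3-dioxolan-2-yl member's) goes from +1.6 kcal/mol to +1.3 kcal/mol and so moves by 0.3 kcal/mol.

With 214 pairs of 201 reactions of this class counted, barriers move by 0.4 kcal/mol in the median, gaps by 0.5 kcal/mol, each taken without its sign; in eight of ten pairs the gap moves by 1.0 kcal/mol at most; 120 of the pairs have a gap that is called in the gas phase: in the conductor-like model of acetonitrile the order is kept in 108 of these, turned round in none and too close to call in 12; the count takes in this pair too.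

When a further pair of the class is taken up, the gap in the gas phase stands for the gap in the conductor-like model of acetonitrile, give or take 1.0 kcal/mol in eight cases of ten; a single barrier moves no further here than a gap: 0.4 kcal/mol in the median against 0.5 kcal/mol; none of these numbers says how accurate the continuum model is.

Worked on this pair: a move of 0.3 kcal/mol, within the allowance of 1.0 kcal/mol; the 1,3-dioxolan-2-yl member has the lower barrier in the gas phase and in the conductor-like model of acetonitrile alike: the order holds.

How often such an estimate holds was counted on some computed cases of the class; for further cases it may hold less often.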